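The bonds to be made and broken are named by the atom labels of the reaction `C[C:8](C)=[CH:3]O.C=[C:1](C)[NH:9]N>>C=[C:1](C)[C:8](C)(C)[C@H:3](O)[NH:9]N`. The steps of one class all share one pattern of changing bonds between the same elements; in this step a carbon-carbon bond forms, a carbon-nitrogen bond forms, a carbon-nitrogen bond breaks and a carbon-carbon double bond becomes a single bond; the members are steps that start from two molecules, taken from a public data set and computed anew. The sorting looks at the changing bonds and at which of them share an atom, at nothing beyond in the molecules; the members hold up to 10 non-hydrogen atoms.

C1-C8 and N9-C3 are the two new bonds, N9-C1 is the bond that breaks, and C8-C3 drops to a single bond. One molecule is the enol `C[C:8](C)=[CH:3]O`: C8 carries two methyl groups and is double-bonded to C3, and C3 carries one hydrogen and the hydroxyl group. The other molecule is the hydrazine `C=[C:1](C)[NH:9]N`, with an alkenyl group on one of its two nitrogen atoms: N9 carries one hydrogen and the amino group, and its third bond runs to C1. C1 carries a methyl group and is double-bonded to a methylene end. The bond that breaks is thus a carbon-nitrogen single bond of one molecule, and its two atoms both find new partners at the carbon-carbon double bond of the other. At the saddle point the reacting atoms C1, C8, C3 and N9 form a ring of four atoms. In the product, C8 bears four carbon atoms: its two methyl groups, C1 and C3. C3 bears its hydrogen, its hydroxyl group, C8 and N9, four different substituents, and is drawn as a stereocentre of one configuration. C1 is now bonded to C8 in place of N9.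

One level throughout, B3LYP-D3(BJ)/def2-SVP, gas phase, geometries and harmonic frequencies included; in this class two molecules meet at the saddle point; each barrier is taken from the separated molecules. To the electronic barrier is added the change in zero-point energy, the energy that a molecule's vibrations keep even at absolute zero. With zero-point energy the barrier of this step reads 60.1 kcal/mol, in electronic energy 59.4 kcal/mol: they differ by the correction, +0.7 kcal/mol. 210 steps counted for the class: a median correction of +1.1 kcal/mol, four in five between +0.3 kcal/mol and +1.9 kcal/mol; this step's correction lies inside that range. The rule to carry over: electronic barrier plus 1.1 kcal/mol gives the barrier with zero-point energy, within 0.8 kcal/mol for at least four in five counted steps. 59.4 kcal/mol plus 1.1 kcal/mol makes 60.5 kcal/mol; computed: 60.1 kcal/mol; the gap, 0.4 kcal/mol, lies inside the margin.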